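`CC[C:7]#[N+:6][O-:2].C/[CH:3]=[CH:9]/Cl`

Consider the two partners as drawn. One partner has C7 carrying an ethyl group and triply bonded to N6, which bears a formal positive charge; N6 is singly bonded to O2, which bears a formal negative charge. The other partner has a double bond between C3 and C9, with a methyl group and one hydrogen on C3, and a chlorine atom and one hydrogen on C9. The reaction reads `CC[C:7]#[N+:6][O-:2].C/[CH:3]=[CH:9]/Cl>>CC[C:7]1=[N:6][O:2][C@@H:3](C)[C@@H:9]1Cl`. As drawn, from left to right, this step is a 1,3-dipolar cycloaddition of a nitrile oxide to an alkene.

Setting the two sides against each other, two bonds form: C7-C9 and O2-C3. C7 thus ends up joined to the ethyl group, N6 and C9, while O2 ends up joined to N6 and C3. C9-C3 drops to a single bond. C7-N6 stands as a triple bond on the left and as a double bond on the right, and N6-O2 is drawn single on both sides. The formal charges on N6 and O2 are absent from the drawn product. The methyl group stays on C3 and the chlorine atom stays on C9, so the chlorine-bearing carbon sits next to C7 and the methyl-bearing carbon next to O2. The product as drawn holds a ring of five atoms, in which one nitrogen and one oxygen are neighbours.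

Two things stay open in the drawing: the height of the barrier and the place of the transition state on the path. For what comes next, here the level is B3LYP-D3(BJ)/def2-SVP in the gas phase, energies are told in electronic energy and a barrier is measured from the complex of the two partners, save where something else is named. Bond orders are Wiberg bond orders in the IAO basis.

The pairs to watch along the path are C7 with C9 and O2 with C3. 27% into the stretch of the path in which the bonds change, the electronic energy at B3LYP-D3(BJ)/def2-SVP in the gas phase stands at 17.1 kcal/mol above the complex of the two partners; C7-C9 is 2.27 Å long (bond order 0.22), O2-C3 is 2.36 Å long (0.17).

How high is the barrier? The calculation finds a barrier of 17.6 kcal/mol at B3LYP-D3(BJ)/def2-SVP in the gas phase, in electronic energy, above the complex of the two partners. Beside it stands a barrier of 20.0 kcal/mol at ωB97M-V/def2-TZVP//B3LYP-D3(BJ)/def2-SVP in the gas phase, in electronic energy, above the complex of the two partners.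

Where does the transition state lie? The transition state comes at 33% of the stretch of the path in which the bonds change. The two forming bonds have made 28% of their change in bond order at the transition state, on average: by that measure (under 40% early, over 60% late) it is early; where it lies on the way, in per cent of the stretch, is another measure. Along the path the bonds change in one stage.

Look again at C7-C9 and O2-C3, the two new bonds. 76% into the stretch of the path in which the bonds change, the electronic energy at B3LYP-D3(BJ)/def2-SVP in the gas phase stands at 8.9 kcal/mol below the complex of the two partners; C7-C9 is 1.67 Å long (bond order 0.88), O2-C3 is 1.91 Å long (0.67).

At 76% of that stretch the path is not yet at its end: the energy there lies 27.5 kcal/mol above the minimum at the product end of the path. The step as a whole has a -36.4 kcal/mol reaction energy at B3LYP-D3(BJ)/def2-SVP in the gas phase, in electronic energy, between the minima at the two ends of the path. On the same geometries the more reliable ωB97M-V/def2-TZVP gives this step a reaction energy of -44.2 kcal/mol.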